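`Cl[C:7]#[N+:6][N-:9]c1ccccc1.c1csc([CH:3]=[O:1])c1`

Bonds to make: C7-O1 and N9-C3, both new, read off `Cl[C:7]#[N+:6][N-:9]c1ccccc1.c1csc([CH:3]=[O:1])c1>>Cl[C:7]1=[N:6][N:9](c2ccccc2)[C@@H:3](c2cccs2)[O:1]1`. Bonds to mark down: C7-N6 drops to a double bond and O1-C3 drops to a single bond. The two molecules join into one, and every atom is kept.

The step drawn here, read from left to right, is a 1,3-dipolar cycloaddition of a nitrile imine to a carbonyl group.

Going through the left side for later. The nitrile imine `Cl[C:7]#[N+:6][N-:9]c1ccccc1` is a chain of three reacting atoms, C7, N6 and N9, in that order. C7 carries a chlorine atom and is triple-bonded to N6. N6 carries the formal positive charge and has no substituent, with C7 on one side and N9 on the other. N9 carries the formal negative charge and a phenyl group.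

The aldehyde `[O:1]=[CH:3]c1cccs1` brings the other two reacting atoms, C3 and O1, joined by a double bond. O1 has C3 as its sole neighbour. C3 carries one hydrogen and a thiophene ring, and its point of attachment is the ring carbon beside sulfur. That ring has five members, four carbons and one sulfur, and none of its atoms is among the labelled ones.

Now the connections. O1 goes to the chlorine-bearing end, C7. C3 goes to the phenyl-bearing end, N9. So each end of the chain picks up one end of the aldehyde's double bond, and the chain closes on itself through the aldehyde's two atoms. At the saddle point, the reacting atoms C7, N6, N9, C3 and O1 form a ring of five atoms.

Right side, the product `Cl[C:7]1=[N:6][N:9](c2ccccc2)[C@@H:3](c2cccs2)[O:1]1`: the ring runs O1, C7, N6, N9, C3 and back to O1. C7 keeps its chlorine, now with O1 as a single-bonded neighbour and N6 as a double-bonded one. N6 still has no substituent. N9 keeps its phenyl group and is now bonded to C3 as well. C3 keeps its hydrogen and its thiophene ring, has O1 and N9 as its other two neighbours, and is drawn as a stereocentre with one configuration. The formal charges of the left side are gone in this drawing.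

How far a bond has come means the share that it has made of its change in Wiberg bond order between the path's two ends; energies are electronic, at B3LYP-D3(BJ)/def2-SVP, in the gas phase, counted from the complex of the two partners. The step has a barrier of 7.6 kcal/mol and a reaction energy of -38.9 kcal/mol. The saddle point has C7-O1 at 1.99 Å (bond order 0.29) and N9-C3 at 2.41 Å (bond order 0.20). There the two forming bonds have come 24% of their way on the mean; in its class, 54 steps computed alike, the median is 26% and eight of ten lie between 25% and 29%: this step lies at the lower edge of that span, within a point of its end. Cut in two at their median reaction energy, -42.9 kcal/mol, these steps stand so: the more downhill half has its saddle points at a median of 26%, the other half at 27%: within a point of each other: in this class the two halves do not part; this step is of the less downhill half. Its class beside two others computed alike, in the order of their median reaction energies; each gives that median and the median of how far the bonds have come at the saddle points: this step's class, 54 steps: -42.9 kcal/mol, 26%; a transfer of two hydrogens from formic acid to an imine, drawn as one step, 75 steps: -19.4 kcal/mol, 50%; an electrocyclic ring opening of a cyclobutene, 210 steps: -9.5 kcal/mol, 45%. Within 3 points of the median of this step's class: there lie eight of ten or more of its steps, and so much a next step of the class has to allow for. This step's reaction energy is better taken from ωB97M-V/def2-TZVP, which on the same geometries gives -48.8 kcal/mol. At ωB97M-V/def2-TZVP the median reaction energy for this step's class would be about -51 kcal/mol in place of -42.9 kcal/mol.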